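I begin with what the forecaster could see. It saw the structures, the bonds that change, the level and the medium. It saw no number of the calculation. I get the same drawing, so I write it down before anything else: `C=C/[CH:3]=[N+:7](/C)[CH2-:2].CC(=O)[C:5]#[CH:6]>>C=C[C@@H:3]1[N:7](C)[CH2:2][CH:6]=[C:5]1C(C)=O`.

The step drawn here, read from left to right, is a 1,3-dipolar cycloaddition of an azomethine ylide to an alkyne.

Partner A is `C=C/[CH:3]=[N+:7](\[CH2-:2])C`, which bears C2, C3 and N7, and partner B is `[CH:6]#[C:5]C(C)=O`, which bears C5 and C6.

I read the drawing atom by atom. C3 bears the vinyl group. C2 is a bare methylene end. N7 bears a methyl group and carries the positive formal charge, and C2 carries the negative one. C5 bears the acetyl group. C6 is the terminal carbon of the alkyne and keeps its hydrogen. Two bonds form: C3-C5 and C2-C6. C3-N7 drops to a single bond. C5-C6 is a triple bond on the left and a double bond on the right. The product ring holds five atoms: C3, N7, C2, C6 and C5. That much is settled, and I move on.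

Now the forecaster's line of thought. The forecaster reasoned that partner A should be a strong nucleophile. It reasoned that the highest occupied orbital should sit on the ylide carbons. It expected C2 to carry the larger share of that orbital. The forecaster reasoned that the vinyl group on C3 would spread the other end of the dipole. The forecaster judged that partner B should be a strong electrophile. It expected the empty orbital of partner B to be largest at C6. The forecaster concluded that C2 and C6 should meet in the main orbital interaction. It expected C2-C6 to be the shorter distance at the transition state, and it expected C3-C5 to be the longer one. It guessed a value for each.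

The barrier came next in that reasoning. The forecaster reasoned that a small orbital gap and a very reactive ylide should give a low barrier. It argued that the barrier should still be appreciable, and it thought the vinyl group and the bending of the alkyne would both cost energy. It guessed one figure, counted from the complex of the two partners. The forecaster expected an early transition state with the two partners still far apart. It expected little pyramidalization at C2 and C3 and a triple bond bent only slightly.

I turn to the calculation now, and I take one thing at a time. One convention comes before any energy: what follows is electronic energy at ωB97M-V/def2-TZVP on geometries from B3LYP-D3(BJ)/def2-SVP in the gas phase, with each barrier counted from the complex of the two partners, wherever nothing else is named.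

I start with the orbitals. The calculation places the HOMO of partner A at -4.2 eV at B3LYP-D3(BJ)/def2-SVP and the LUMO of partner B at -1.8 eV at B3LYP-D3(BJ)/def2-SVP. On the other side stand the HOMO of partner B at -7.4 eV at B3LYP-D3(BJ)/def2-SVP and the LUMO of partner A at -0.9 eV at B3LYP-D3(BJ)/def2-SVP. The gap from the HOMO of partner A to the LUMO of partner B at B3LYP-D3(BJ)/def2-SVP, 2.4 eV, is smaller than the gap from the HOMO of partner B to the LUMO of partner A at B3LYP-D3(BJ)/def2-SVP, 6.5 eV.

What does reshaping the partners cost? The electronic distortion energy of partner B at B3LYP-D3(BJ)/def2-SVP in the gas phase, 4.5 kcal/mol, is larger than that of partner A, 3.2 kcal/mol. Against that cost stands an electronic interaction energy of -19.2 kcal/mol between the two distorted partners at the transition state at B3LYP-D3(BJ)/def2-SVP in the gas phase.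

How high is the climb? One set of structures, the saddle point and the minima on both sides as optimised at B3LYP-D3(BJ)/def2-SVP, gives a barrier in electronic energy above the complex of the two partners in the gas phase of 1.3 kcal/mol at B3LYP-D3(BJ)/def2-SVP, 1.2 kcal/mol at B3LYP/6-31G(d), 3.0 kcal/mol at M06-2X/def2-TZVP, 0.6 kcal/mol at PBE0-D3(BJ)/def2-TZVP and 2.8 kcal/mol at ωB97M-V/def2-TZVP. The blind forecast of 9.0 kcal/mol for the barrier in electronic energy above the complex of the two partners at ωB97M-V/def2-TZVP//B3LYP-D3(BJ)/def2-SVP in the gas phase lies 6.2 kcal/mol over the calculated value.

The whole step comes to a -76.7 kcal/mol reaction energy at ωB97M-V/def2-TZVP//B3LYP-D3(BJ)/def2-SVP in the gas phase, in electronic energy, between the minima at the two ends of the path.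

Now the saddle point itself. I take the methylene end of the ylide and find C2-C6 at 2.36 Å at the transition state. The forecast of 2.22 Å for C2-C6 is 0.14 Å shorter than the calculated value and counts as a hit.

I go to the vinyl-bearing end and find C3-C5 at 2.88 Å. The forecast of 2.60 Å for C3-C5 is 0.28 Å shorter than the calculated value.

The finished ring has C2-C6 at 1.49 Å at the product end of the path and C3-C5 at 1.52 Å.

One last convention: by bond order is meant the Wiberg bond order in the IAO basis, by charge the IAO charge, at B3LYP-D3(BJ)/def2-SVP.

How far have the bonds come? The saddle point has a C2-C6 bond order of 0.24 at the transition state and a C3-C5 bond order of 0.08. The bonds of the old framework stand beside them, with a C3-N7 bond order of 1.33, an N7-C2 bond order of 1.33 and a C5-C6 bond order of 2.59. C2-C6 stands at 19% of its change in bond order. C3-C5 stands at 6% of its change in bond order. On average the two forming bonds stand at 12% of their change in bond order. The blind forecast that the transition state would be early holds: this is an early transition state.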